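`CC/[CH:6]=[N+:9](\C)[CH2-:8].CC[C:2]#[C:7]C`

Question: what does exchanging the ethyl group on C2 of the alkyne for a methylthio group do to the barrier and to the transition state of this cycloaddition?

Answer: begin with the drawn structures. The ethyl member runs as `CC/[CH:6]=[N+:9](\C)[CH2-:8].CC[C:2]#[C:7]C>>CC[C@@H:6]1[N:9](C)[CH2:8][C:2](CC)=[C:7]1C`. The azomethine ylide `CC/[CH:6]=[N+:9](\C)[CH2-:8]` has a methylene end at C8, a methyl group on N9 and an ethyl group on C6. The alkyne `CC[C:2]#[C:7]C` carries a methyl group on C7 and the ethyl group on C2. Its counterpart in the methylthio member, `CS[C:2]#[C:7]C`, keeps the methyl group on C7 and has the methylthio group on C2. In both members the bonds C6-C7 and C8-C2 form, C6-N9 drops to a single bond, the triple bond C7-C2 becomes a double bond, and a ring of five atoms closes. The group that varies stands directly on an atom that gains a bond.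

From these structures the forecaster reasoned that a dialkyl alkyne would be a poor partner for the ylide. It reasoned that ethyl and methyl groups would raise the empty orbital of the alkyne. The forecaster thought that sulfur would lower that orbital and would polarize the triple bond. It argued that the carbon bonded to sulfur should tolerate bending and partial charge at less cost. The forecaster expected the methylthio alkyne to have the lower barrier by a clear margin.

Unless the sentence names something else, read every energy as electronic energy at ωB97M-V/def2-TZVP on geometries from B3LYP-D3(BJ)/def2-SVP in the gas phase and every barrier as measured from the separated molecules. The blind forecast that the methylthio member would have the lower barrier holds: the barrier in electronic energy above the separated molecules at ωB97M-V/def2-TZVP//B3LYP-D3(BJ)/def2-SVP in the gas phase for the ethyl member, 0.8 kcal/mol, is higher than that for the methylthio member, -3.6 kcal/mol. In the calculation, the barrier in electronic energy above the separated molecules at ωB97M-V/def2-TZVP//B3LYP-D3(BJ)/def2-SVP in the gas phase of the methylthio member lies 4.4 kcal/mol below that of the ethyl member. For the size of this gap, the blind forecast of 3.0 kcal/mol for the gap by which the methylthio member would lie below the other, both barriers taken in electronic energy above the separated molecules at ωB97M-V/def2-TZVP//B3LYP-D3(BJ)/def2-SVP in the gas phase, came out 1.4 kcal/mol too small, which counts as a hit.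

Now the transition states, one bond at a time. The varied group sits on C2, and the new bond at that carbon is C8-C2, which comes up for inspection now. The bond orders are of Wiberg's kind, in the IAO basis, at B3LYP-D3(BJ)/def2-SVP. For the distance, C8-C2 at the transition state of the methylthio member, 2.60 Å, is longer than that bond at the transition state of the ethyl member, 2.51 Å. For the bond order at this same bond, the share of its change in bond order that C8-C2 has made at the transition state of the ethyl member, 19%, is larger than that at the transition state of the methylthio member, 13%.

Then the other new bond, C6-C7, at the carbon that keeps its methyl group in both members. The two members are about the same in the C6-C7 distance and the share of its change in bond order that C6-C7 has made, all at the transition state. Within the ethyl member, C6-C7 at the transition state of the ethyl member, 2.58 Å, is longer than C8-C2, 2.51 Å, and C8-C2 and C6-C7 are about equally far along at the transition state of the ethyl member. Within the methylthio member, C6-C7 at the transition state of the methylthio member, 2.59 Å, and C8-C2, 2.60 Å, are about the same, and C6-C7 and C8-C2 are about equally far along at the transition state of the methylthio member. On the position along the path, the transition state is early in both members.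

The ethyl member ends at `CCC1=C(C)[C@H](CC)N(C)C1` and the methylthio member at `CC[C@H]1C(C)=C(SC)CN1C`. For the whole step, the reaction energy in electronic energy between the separate, relaxed molecules of the two sides at ωB97M-V/def2-TZVP//B3LYP-D3(BJ)/def2-SVP in the gas phase for the ethyl member, -90.7 kcal/mol, is higher than that for the methylthio member, -93.0 kcal/mol. For comparison, the barrier in electronic energy above the separated molecules at B3LYP-D3(BJ)/def2-SVP in the gas phase for the ethyl member, -1.4 kcal/mol, is higher than that for the methylthio member, -6.0 kcal/mol.

Which way does the C8-C2 distance at the transition state go with the barrier in this pair?

In this pair the lower barrier in electronic energy above the separated molecules at ωB97M-V/def2-TZVP//B3LYP-D3(BJ)/def2-SVP in the gas phase goes with the longer C8-C2 distance at the transition state.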